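`C=[C:1](C)[CH:5]=[C:9]=[CH:2][NH2:6]`

Start with what hangs on the reacting atoms. C1 carries a methyl group and a methylene group, and a single bond ties it to C5. C5, C9 and C2 make up an allene, with C5 and C2 as its ends. C2 bears the amino group with N6, and H6 is one of the hydrogens on N6. The reaction as drawn is `C=[C:1](C)[CH:5]=[C:9]=[CH:2][NH2:6]>>C=[CH:1]C.[H]/[N:6]=[CH:2]/[C:9]#[CH:5]`. C1-H6 forms, N6-H6 and C1-C5 break, N6-C2 rises to a double bond, C2-C9 drops to a single bond and C5-C9 rises to a triple bond. Counting round from H6 through N6, C2, C9 and C5 to C1 gives the ring of six atoms that the reacting atoms form at the transition state.

From the structures the forecaster mistook the step for a retro-ene fragmentation, though it is a conjugate elimination of propene, with N6-H6 delivering H6 to C1 as C1-C5 lets go. The forecaster reasoned that this ring should let all the changes happen in one concerted stage. The forecaster reasoned that the step should be thermally demanding because a carbon-carbon sigma bond and an element-hydrogen bond would both weaken in the same transition state. It reasoned that the methyl group on C1 and the nitrogen lone pair should bring the barrier down only mildly. The forecaster argued from the reverse direction, which it likewise mistook for an ene reaction, that N6-H6 should change before C1-C5. The forecaster expected the transition state to sit in the middle of the path because the fragmentation would take up energy.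

Now to the calculation. What follows is electronic energy at B3LYP-D3(BJ)/def2-SVP in the gas phase wherever nothing else is named, with each barrier counted from the minimum at the reactant end of the path. By bond order is meant the Wiberg bond order in the IAO basis, by charge the IAO charge.

Look at H6, N6 and C1, and at the C1-C5 bond: 24% into the stretch of the path in which the bonds change, the electronic energy at B3LYP-D3(BJ)/def2-SVP in the gas phase stands at 64.8 kcal/mol above the minimum at the reactant end of the path; C1-H6 is 1.58 Å long (bond order 0.20), N6-H6 is 1.18 Å long (0.69), C1-C5 is 1.68 Å long (0.84). Where does the transition state lie? The transition state lies at 35% of the stretch of the path in which the bonds change. The climb comes out as a 76.6 kcal/mol barrier in electronic energy above the minimum at the reactant end of the path at B3LYP-D3(BJ)/def2-SVP in the gas phase. Beside it stands an 83.2 kcal/mol barrier in electronic energy above the minimum at the reactant end of the path at ωB97M-V/def2-TZVP//B3LYP-D3(BJ)/def2-SVP in the gas phase. On the height of the climb, the blind forecast of 46.0 kcal/mol for the barrier in electronic energy above the minimum at the reactant end of the path at B3LYP-D3(BJ)/def2-SVP in the gas phase lies 30.6 kcal/mol under the calculated value. The blind forecast that the transition state would be central holds: judged by how far the bond changes have come, the transition state is central.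

Do N6-H6 and C1-H6 change together or one after the other? Along the path N6-H6 and C1-H6 change together. And where does C1-C5 stand beside N6-H6? The blind forecast that N6-H6 would change before C1-C5 along the path holds: along the path C1-C5 lags behind N6-H6. The forecast that the path would run in one stage holds: the path has a single stage.

Next come C1-H6, N6-H6 and C1-C5 again: 74% into the stretch of the path in which the bonds change, the electronic energy at B3LYP-D3(BJ)/def2-SVP in the gas phase stands at 61.8 kcal/mol above the minimum at the reactant end of the path; C1-H6 is 1.09 Å long (bond order 0.85), N6-H6 is 1.83 Å long (0.08), C1-C5 is 2.10 Å long (0.23). The point at 74% of that stretch is not the path's end: its energy stands 32.1 kcal/mol above the minimum at the product end of the path. The calculation gives a reaction energy of 29.7 kcal/mol in electronic energy between the minima at the two ends of the path at B3LYP-D3(BJ)/def2-SVP in the gas phase.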